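`Clc1ccc([N:3]=[N+:4]=[N-:1])cc1.O=C[CH:6]=[CH2:8]`

Good morning. Let us read the two molecules as drawn and start with what sits on the reacting atoms. In the azide, N3 carries a phenyl ring with a chlorine para to it, N4 stands in the middle of the chain with the formal plus charge, and N1 is the free end of the chain with the formal minus charge. In the alkene, C6 carries the aldehyde group and C8 is a methylene end with nothing on it but its hydrogens. Here is the reaction as drawn, with these labels on the atoms: `Clc1ccc([N:3]=[N+:4]=[N-:1])cc1.O=C[CH:6]=[CH2:8]>>O=C[C@@H:6]1[N:3](c2ccc(Cl)cc2)[N:4]=[N:1][CH2:8]1`. As drawn, from left to right, this step is a 1,3-dipolar cycloaddition of an azide to an alkene.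

Now read the right-hand side with me. N3 is bonded to C6, N1 is bonded to C8, and the two new bonds close a ring of five atoms: C6, N3, N4, N1 and C8. The aryl ring stays on N3, and the aldehyde group stays on C6, which is now a ring carbon. C6-C8 drops to a single bond, and N3-N4 drops to a single bond too. N4 and N1 are drawn with a double bond in the ring.

You need two conventions for what comes next. Unless something else is named, an energy here is an electronic energy at B3LYP-D3(BJ)/def2-SVP in the gas phase and a barrier is counted from the complex of the two partners. Also, by bond order is meant the Wiberg bond order in the IAO basis.

Put your eye on N3 and C6, and on N1 and C8. In the calculation, the point at 25% of the stretch of the path in which the bonds change has an electronic energy at B3LYP-D3(BJ)/def2-SVP in the gas phase of 13.4 kcal/mol above the complex of the two partners, with 2.38 Å for N3-C6 (bond order 0.12), 2.28 Å for N1-C8 (0.19).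

Where does the transition state lie? The transition state lies at 47% of the stretch of the path in which the bonds change. How high does it stand? Here the calculation finds a barrier that comes to 17.3 kcal/mol above the complex of the two partners, in electronic energy at B3LYP-D3(BJ)/def2-SVP in the gas phase. Right beside it stands a barrier that comes to 22.0 kcal/mol above the complex of the two partners, in electronic energy at ωB97M-V/def2-TZVP//B3LYP-D3(BJ)/def2-SVP in the gas phase.

How far have the bonds come at that structure? Judged by how far the bond changes have come at the transition state, 38% on average (under 40% early, over 60% late), the transition state is early; the per cent of the stretch says where it lies on the way, which is another measure. The transition state is s-trans: the oxygen of the carbonyl group on C6 lies on the side of its bond to C6 away from the double bond C6-C8. The path has a single stage.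

Stay with N3 and C6, and with N1 and C8. On this side of the barrier, the point at 98% of the stretch of the path in which the bonds change has an electronic energy at B3LYP-D3(BJ)/def2-SVP in the gas phase of 8.2 kcal/mol below the complex of the two partners, with 1.61 Å for N3-C6 (bond order 0.87), 1.50 Å for N1-C8 (0.98). The point at 98% of that stretch is not the path's end: its energy stands 10.1 kcal/mol above the minimum at the product end of the path. For the whole step the calculation has a -18.3 kcal/mol reaction energy between the minima at the two ends of the path, in electronic energy at B3LYP-D3(BJ)/def2-SVP in the gas phase.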